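Notes to self on one cycloaddition, forecast against calculation. The forecaster could see the two drawn molecules, the product, the list of bonds that change, and the level and medium that were asked about. It could see nothing that the calculation produced. The whole reaction is `Fc1cccc([C:4]#[N+:5][O-:9])c1.COC(=O)[C:7]#[C:2]C(F)(F)F>>COC(=O)[c:7]1[c:4](-c2cccc(F)c2)[n:5][o:9][c:2]1C(F)(F)F`. To fix the names, partner A is `[O-:9][N+:5]#[C:4]c1cccc(F)c1`, which bears C4, N5 and O9, and partner B is `COC(=O)[C:7]#[C:2]C(F)(F)F`, which bears C2 and C7.

What the drawings alone say: C4 carries the fluorinated aryl ring and is triply bonded to N5, which bears the formally negative O9. On the alkyne, C7 carries the ester group and C2 carries the trifluoromethyl group. C4-C7 forms and O9-C2 forms, so a five-membered ring closes, made of C4, N5, O9, C2 and C7. In the product that ring is drawn as an isoxazole.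

Now the forecaster's line of thought. The forecaster reasoned that both new bonds are made in a single transition state. It reasoned that the ester group and the trifluoromethyl group make the alkyne very electron-poor, and that this should bring the barrier down relative to an unactivated alkyne. The forecaster argued that building an aromatic heterocycle from two pi systems should release a lot of energy, and that the transition state would therefore come while the new bonds are still long. For the two lengths, the forecaster mistook the dipole carbon for the better nucleophilic end, which in a nitrile oxide is the oxygen, and so thought that the carbon-carbon bond should be the shorter one and the carbon-oxygen bond the longer one at the transition state. With a doubly activated alkyne and a dispersion-corrected functional in the gas phase, it guessed that the electronic barrier would be on the low side.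

On to the computed geometry. The optimised saddle point has its reacting atoms in a ring of five, with C4-C7 measuring 2.28 Å at the transition state. The forecast of 2.20 Å for C4-C7 came out 0.08 Å too short, which counts as a hit. The other new contact appears as O9-C2 measuring 2.14 Å. For this second length, the forecast of 2.45 Å for O9-C2 came out 0.31 Å too long. For reference, the finished ring shows C4-C7 measuring 1.44 Å at the product end of the path and O9-C2 measuring 1.33 Å.

Next question: how far have the bonds come at that point? A convention to note here: the charges are IAO charges and the bond orders are of Wiberg's kind, in the IAO basis, at B3LYP-D3(BJ)/def2-SVP. In the calculation, C4-C7 has made 19% of its change in bond order at the transition state, and O9-C2 has made 21% of its change in bond order. Side by side, the bond order of C4-C7 at the transition state, 0.23, and that of O9-C2, 0.25, are about the same. Within the old pi systems I find a C4-N5 bond order of 2.12 at the transition state and a C7-C2 bond order of 2.47. As to where the saddle point lies on the path, the blind forecast that the transition state would be early holds: the saddle point is early.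

Charge flow between the two molecules, for my own later use: partner A has given up 0.10 e of charge at the transition state. The orbital energies go with that direction, because the gap from the HOMO of partner A to the LUMO of partner B at B3LYP-D3(BJ)/def2-SVP, 4.6 eV, is smaller than the gap from the HOMO of partner B to the LUMO of partner A at B3LYP-D3(BJ)/def2-SVP, 6.6 eV.

Finally the energies. The convention for them: energies are given in electronic energy at ωB97M-V/def2-TZVP//B3LYP-D3(BJ)/def2-SVP in the gas phase, unless something else is named, and a barrier is counted from the separated molecules. Splitting the climb at the geometry level, the electronic distortion energy of partner A at B3LYP-D3(BJ)/def2-SVP in the gas phase, 16.8 kcal/mol, is larger than that of partner B, 7.1 kcal/mol. Against that cost stands an electronic interaction energy of -19.8 kcal/mol between the two distorted partners at the transition state at B3LYP-D3(BJ)/def2-SVP in the gas phase. The geometry level itself yields a barrier of 4.2 kcal/mol in electronic energy above the separated molecules at B3LYP-D3(BJ)/def2-SVP in the gas phase. The overall change comes out as a reaction energy of -87.7 kcal/mol in electronic energy between the separate, relaxed molecules of the two sides at ωB97M-V/def2-TZVP//B3LYP-D3(BJ)/def2-SVP in the gas phase. The refined single points give a barrier of 7.3 kcal/mol in electronic energy above the separated molecules at ωB97M-V/def2-TZVP//B3LYP-D3(BJ)/def2-SVP in the gas phase. On that height, the blind forecast of 11.0 kcal/mol for the barrier in electronic energy above the separated molecules at ωB97M-V/def2-TZVP//B3LYP-D3(BJ)/def2-SVP in the gas phase came out 3.7 kcal/mol too high.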